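`C1CC1[CH2:3][OH:6].COC[C:9](C)=[O:7]>>C1CC1[CH:3]=[O:6].COC[C@@H:9](C)[OH:7]`

`Fc1cc(F)cc([CH2:3][OH:6])c1.COC[C:9](C)=[O:7]>>Fc1cc(F)cc([CH:3]=[O:6])c1.COC[C@H:9](C)[OH:7]`

Each of the two reactions drawn here, read from left to right, is an uncatalysed transfer of two hydrogens from an alcohol to a carbonyl group.

Both reactions use the same ketone, methoxyacetone, and both start from a primary alcohol. In the ketone, C9 is the carbonyl carbon: it carries a methyl group and a methoxymethyl group and is double-bonded to O7. In the alcohol, C3 carries O6, H3 and one further hydrogen that has no label, and O6 carries H6. The bond changes are the same for the two members. H3-C3 breaks and H3-C9 forms, which hands H3 from carbon to carbon. O6-H6 breaks and H6-O7 forms, which hands H6 from oxygen to oxygen. C3-O6 rises to a double bond and C9-O7 drops to a single bond.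

The one group that is changed is the group on C3. The cyclopropyl member has a three-membered carbon ring there. The 3,5-difluorophenyl member has a six-membered benzene ring there, with a fluorine on each of the two meta carbons. In each member one ring carbon is bonded straight to C3, an atom that loses a bond, and no atom of either group gains or loses a bond itself.

The alcohol ends up as an aldehyde: C3 keeps its unnamed hydrogen and the changed group, and it is double-bonded to O6. The ketone ends up as a secondary alcohol, with the former H3 on C9 and the former H6 on O7.

All barriers here are electronic energies in the gas phase; the energies at both levels rest on the geometries optimised at B3LYP-D3(BJ)/def2-SVP; the zero of both barriers is the separated molecules; which barrier is the lower is said only for gaps over 1.0 kcal/mol.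

At B3LYP/def2-SVP the calculation gives 25.2 kcal/mol for the cyclopropyl member and 24.4 kcal/mol for the 3,5-difluorophenyl member: 0.8 kcal/mol apart, and so too close to call.

At B3LYP-D3(BJ)/def2-SVP one finds a barrier of 18.7 kcal/mol for the cyclopropyl member and of 15.5 kcal/mol for the 3,5-difluorophenyl member; the gap is 3.2 kcal/mol, and the lower barrier is the 3,5-difluorophenyl member's.

The barriers move by -6.5 kcal/mol for the cyclopropyl member and by -8.9 kcal/mol for the 3,5-difluorophenyl member between B3LYP/def2-SVP and B3LYP-D3(BJ)/def2-SVP: the gap (the 3,5-difluorophenyl member's barrier less the cyclopropyl member's) goes from -0.8 kcal/mol to -3.2 kcal/mol and so moves by 2.4 kcal/mol.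

For the 271 pairs counted in this class, which 267 reactions make up, the median size of a barrier's move is 5.4 kcal/mol, that of a gap's move 0.6 kcal/mol; 1.1 kcal/mol or less is the move of eight gaps in ten; the order that is called at B3LYP/def2-SVP, in 164 pairs, stands at B3LYP-D3(BJ)/def2-SVP in 131, is turned round in none and is too close to call in 33; this pair is one of those counted.

For a further pair of this class, take the gap at B3LYP/def2-SVP as the estimate of the gap at B3LYP-D3(BJ)/def2-SVP, usually to within 1.1 kcal/mol; a barrier by itself moves by 5.4 kcal/mol in the median, at least twice as far as a gap (0.6 kcal/mol); these numbers leave aside how near either level comes to the truth.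

The gap of this pair moves by 2.4 kcal/mol, which lies beyond the 1.1 kcal/mol that covers eight cases of ten; too close to call at B3LYP/def2-SVP, the pair's order is called at B3LYP-D3(BJ)/def2-SVP: the 3,5-difluorophenyl member has the lower barrier.

How often such an estimate holds was counted on some computed cases of the class; for further cases it may hold less often.

With the geometries unchanged, a better level, ωB97M-V/def2-TZVP, gives barriers of 28.2 kcal/mol for the cyclopropyl member and 25.5 kcal/mol for the 3,5-difluorophenyl member.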